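Let us start with what sits on the reacting atoms. In the parent ketene `O=[C:9]=[CH2:4]` the methylene carbon C4 carries two hydrogens and C9 carries the oxygen. In `CC(C(C)C)=[C:2]=[O:8]` C2 carries O8 and is joined to a carbon bearing a methyl group and an isopropyl group. The whole step on the board is `O=[C:9]=[CH2:4].CC(C(C)C)=[C:2]=[O:8]>>C/C(C(C)C)=[C:2]1\[CH2:4][C:9](=O)[O:8]1`. The step drawn here, read from left to right, is a [2+2] cycloaddition of two ketenes to a 4-alkylidene beta-lactone (the diketene type). Two new bonds form, C4-C2 and C9-O8, while C4-C9 drops to a single bond and C2-O8 drops to a single bond. The drawn product has a four-membered ring.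

The forecaster reasoned that C4 would attack C2 as the nucleophilic end of its ketene. The forecaster argued that the methyl and isopropyl groups would push electron density into the ketene unit and make C2 a weaker electrophile; it expected that to raise the barrier somewhat. The forecaster thought a crossed approach would keep the orbital-symmetry penalty small. The forecaster judged that trading two ketene pi systems for the new bonds would pay off, but it thought the four-membered ring would take back part of the gain. The forecaster concluded that the net release of energy would be moderate.

Now we need an energy. What follows is electronic energy at ωB97M-V/def2-TZVP on geometries from B3LYP-D3(BJ)/def2-SVP in the gas phase wherever nothing else is named, with each barrier counted from the separated molecules. We write up a 23.8 kcal/mol barrier in electronic energy above the separated molecules at ωB97M-V/def2-TZVP//B3LYP-D3(BJ)/def2-SVP in the gas phase. The blind forecast of 29.0 kcal/mol for the barrier in electronic energy above the separated molecules at ωB97M-V/def2-TZVP//B3LYP-D3(BJ)/def2-SVP in the gas phase came out 5.2 kcal/mol too high.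

Now we climb a ladder of energy kinds on the same saddle point. The next rung is a 25.8 kcal/mol barrier in electronic energy with zero-point energy above the separated molecules at ωB97M-V/def2-TZVP//B3LYP-D3(BJ)/def2-SVP in the gas phase. Let us pause over a term. The enthalpy of activation is the difference in enthalpy between the saddle point and the reactants. With that term clear, we go up one rung. The board now carries a 24.7 kcal/mol barrier in enthalpy above the separated molecules at ωB97M-V/def2-TZVP//B3LYP-D3(BJ)/def2-SVP in the gas phase. Above it we write a 37.3 kcal/mol barrier in free energy (harmonic, 1 atm) above the separated molecules at ωB97M-V/def2-TZVP//B3LYP-D3(BJ)/def2-SVP in the gas phase. Beside it stands a 37.8 kcal/mol barrier in free energy (low modes after Grimme, 1 atm) above the separated molecules at ωB97M-V/def2-TZVP//B3LYP-D3(BJ)/def2-SVP in the gas phase. Changing the standard state gives a 35.4 kcal/mol barrier in free energy (harmonic, 1 M) above the separated molecules at ωB97M-V/def2-TZVP//B3LYP-D3(BJ)/def2-SVP in the gas phase and a 35.9 kcal/mol barrier in free energy (low modes after Grimme, 1 M) above the separated molecules at ωB97M-V/def2-TZVP//B3LYP-D3(BJ)/def2-SVP in the gas phase.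

Now we hold the geometries fixed and vary the method. The barrier in electronic energy above the separated molecules in the gas phase, always with the saddle point and the minima on both sides as optimised at B3LYP-D3(BJ)/def2-SVP, comes to 21.4 kcal/mol at B3LYP-D3(BJ)/def2-SVP, 24.6 kcal/mol at M06-2X/def2-TZVP, 23.8 kcal/mol at ωB97X-D/6-311+G(d,p), 23.3 kcal/mol at ωB97X-D/def2-SVP and 23.8 kcal/mol at ωB97M-V/def2-TZVP. Set against B3LYP-D3(BJ)/def2-SVP, M06-2X/def2-TZVP//B3LYP-D3(BJ)/def2-SVP raises the barrier, counted from the separated molecules, by 3.2 kcal/mol, both in electronic energy in the gas phase. Likewise, set against B3LYP-D3(BJ)/def2-SVP, ωB97X-D/6-311+G(d,p)//B3LYP-D3(BJ)/def2-SVP raises the barrier, counted from the separated molecules, by 2.4 kcal/mol, both in electronic energy in the gas phase. Finally on this line, set against B3LYP-D3(BJ)/def2-SVP, ωB97X-D/def2-SVP//B3LYP-D3(BJ)/def2-SVP raises the barrier, counted from the separated molecules, by 2.0 kcal/mol, both in electronic energy in the gas phase.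

We end with where the step leads. The board takes a reaction energy in electronic energy between the minima at the two ends of the path at ωB97M-V/def2-TZVP//B3LYP-D3(BJ)/def2-SVP in the gas phase that comes to -27.5 kcal/mol. Beside it we write a reaction energy in electronic energy between the minima at the two ends of the path at B3LYP-D3(BJ)/def2-SVP in the gas phase that comes to -25.0 kcal/mol. The third entry is a reaction energy in electronic energy between the separate, relaxed molecules of the two sides at ωB97M-V/def2-TZVP//B3LYP-D3(BJ)/def2-SVP in the gas phase that comes to -30.6 kcal/mol. As for the energy of the whole step, the blind forecast of -21.0 kcal/mol for the reaction energy in electronic energy between the separate, relaxed molecules of the two sides at ωB97M-V/def2-TZVP//B3LYP-D3(BJ)/def2-SVP in the gas phase came out 9.6 kcal/mol too high.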